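Which groups sit on the reacting atoms as drawn? The reaction is `N[NH:8][NH:6][CH2:5][CH3:3]>>N/[N:8]=[NH+:6]\[CH2-:5].[CH4:3]`. On the left stands one molecule, `[CH3:3][CH2:5][NH:6][NH:8]N`, an open chain of three nitrogen atoms with an ethyl group at one end and an amino group at the other. N6 carries the ethyl group, through C5, and one hydrogen; N8, the middle nitrogen, carries H8 and the amino group; C3 is the methyl carbon of the ethyl group.

This step is classed by the bonds that change in it: a carbon-hydrogen bond forms, a carbon-carbon bond breaks, a hydrogen-nitrogen bond breaks and a nitrogen-nitrogen single bond becomes a double bond; the other members are steps that start from one molecule, taken from a public data set and computed anew, that share this pattern. The class takes in which changing bonds share an atom and leaves out all else in a structure; in size the members go up to 10 non-hydrogen atoms.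

Which bonds change between these atoms? C5-C3 breaks, which parts the methyl carbon C3 from the chain. N8-H8 breaks as well. C3-H8 forms, and this gives methane, `C`. N8-N6 rises to a double bond.

What do the reacting atoms make at the saddle point? H8, C3, C5, N6 and N8 form a ring of five atoms there.

What does the other product bear that the reactant does not? In `[CH2-:5]/[NH+:6]=[N:8]\N`, N6 bears a formal positive charge, C5 is a methylene end with a formal negative charge, and N8 bears no hydrogen.

In this class one molecule passes through the saddle point; its barriers here are measured from the minimum at the reactant end of the path, at B3LYP-D3(BJ)/def2-SVP, on that level's own geometries and harmonic frequencies, the gas ideal at 1 atm, 298.15 K. To the electronic barrier are added the changes in zero-point energy and thermal enthalpy and the entropy term, which is minus the temperature times the change in entropy. For this step the calculation gives 66.0 kcal/mol in electronic energy and 61.1 kcal/mol in free energy: its correction is -4.9 kcal/mol. -0.1 kcal/mol is the entropy term by itself: translation and nearly all rotation of the single molecule carry through to the saddle point unchanged.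

51 of this class's steps give a median correction of -5.5 kcal/mol; their middle four fifths span -6.5 kcal/mol to -4.6 kcal/mol; the step told here lies inside that range. Taking 5.5 kcal/mol off the electronic barrier of each of these steps gave the one in free energy to within 1.0 kcal/mol in at least four cases in five: the margin to keep. 66.0 kcal/mol less 5.5 kcal/mol leaves 60.5 kcal/mol; computed: 61.1 kcal/mol; the gap, 0.6 kcal/mol, lies inside the margin.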